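Two bonds have to be made and none has to be broken, and I read them off the labels in `Cl[C:4](/[CH:5]=[CH:2]/COC[CH:9]=[CH2:8])=[CH2:1]>>Cl[C:4]1=[CH:5][C@@H:2]2COC[C@H:9]2[CH2:8][CH2:1]1`. C2-C9 forms. C1-C8 forms. Now the bonds around them. C4-C1 drops to a single bond. C2-C5 drops to a single bond. C9-C8 drops to a single bond. C5-C4 rises to a double bond. The chlorine stays on C4 throughout.

As drawn, from left to right, this step is an intramolecular Diels-Alder reaction.

I check the rings in the drawn product. C1, C4, C5, C2, C9 and C8 make a six-membered ring. The chain from C2 to C9 runs through two methylene groups and the oxygen, so a five-membered ring closes as well. At the saddle point the ring fusion is trans.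

The structures come from one optimisation, at B3LYP-D3(BJ)/def2-SVP: the saddle point and the minima on both sides. Every other level here is a single point on those structures. That leaves me with plain questions. How high is the barrier at the level of the geometry? How far does the number differ at each of the other levels? And what happens to the reaction energy from level to level?

Unless the sentence names something else, read every energy as electronic energy at B3LYP-D3(BJ)/def2-SVP in the gas phase and every barrier as measured from the reactant at its lowest located minimum.

I settle the order now: one basis set with its two functionals, then the other basis set with its two. I start with the shifts. In electronic energy in the gas phase, the change from B3LYP-D3(BJ)/def2-SVP to B3LYP/6-31G(d)//B3LYP-D3(BJ)/def2-SVP raises the barrier, counted from the reactant at its lowest located minimum, by 3.4 kcal/mol. On that basis set, the other functional comes next: in electronic energy in the gas phase, the change from B3LYP-D3(BJ)/def2-SVP to M06-2X/6-31G(d)//B3LYP-D3(BJ)/def2-SVP raises the barrier, counted from the reactant at its lowest located minimum, by 1.1 kcal/mol. I move to the second basis set. In electronic energy in the gas phase, the change from B3LYP-D3(BJ)/def2-SVP to PBE0-D3(BJ)/def2-TZVP//B3LYP-D3(BJ)/def2-SVP lowers the barrier, counted from the reactant at its lowest located minimum, by 2.1 kcal/mol. The fourth single point remains: in electronic energy in the gas phase, the change from B3LYP-D3(BJ)/def2-SVP to ωB97M-V/def2-TZVP//B3LYP-D3(BJ)/def2-SVP raises the barrier, counted from the reactant at its lowest located minimum, by 3.7 kcal/mol.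

Now I write down the barriers themselves, in the order I chose. My anchor is a 23.8 kcal/mol barrier in electronic energy above the reactant at its lowest located minimum at B3LYP-D3(BJ)/def2-SVP in the gas phase. The first single point carries a 27.2 kcal/mol barrier in electronic energy above the reactant at its lowest located minimum at B3LYP/6-31G(d)//B3LYP-D3(BJ)/def2-SVP in the gas phase. Next I have a 24.9 kcal/mol barrier in electronic energy above the reactant at its lowest located minimum at M06-2X/6-31G(d)//B3LYP-D3(BJ)/def2-SVP in the gas phase. Then comes a 21.7 kcal/mol barrier in electronic energy above the reactant at its lowest located minimum at PBE0-D3(BJ)/def2-TZVP//B3LYP-D3(BJ)/def2-SVP in the gas phase. The calculation closes the series with a 27.5 kcal/mol barrier in electronic energy above the reactant at its lowest located minimum at ωB97M-V/def2-TZVP//B3LYP-D3(BJ)/def2-SVP in the gas phase.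

One question is still open, and it concerns the far end of the path, the bicyclic product. I keep the same order. The anchor here is a reaction energy of -33.7 kcal/mol in electronic energy between the reactant and the product, each at its lowest located minimum at B3LYP-D3(BJ)/def2-SVP in the gas phase. The first single point carries a reaction energy of -31.6 kcal/mol in electronic energy between the reactant and the product, each at its lowest located minimum at B3LYP/6-31G(d)//B3LYP-D3(BJ)/def2-SVP in the gas phase. Next I note a reaction energy of -40.0 kcal/mol in electronic energy between the reactant and the product, each at its lowest located minimum at M06-2X/6-31G(d)//B3LYP-D3(BJ)/def2-SVP in the gas phase. On the second basis set I find a reaction energy of -40.9 kcal/mol in electronic energy between the reactant and the product, each at its lowest located minimum at PBE0-D3(BJ)/def2-TZVP//B3LYP-D3(BJ)/def2-SVP in the gas phase. I finish with a reaction energy of -37.4 kcal/mol in electronic energy between the reactant and the product, each at its lowest located minimum at ωB97M-V/def2-TZVP//B3LYP-D3(BJ)/def2-SVP in the gas phase.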